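Every bond stays in place through this step, and the start and the end share one drawing: `c1(Nc2sc(nn2)-c2c(=O)c[c:1]([CH3:8])[n:4]([n:7]2)-[c:6]2[cH:9]cc(c[c:2]2[Cl:5])Cl)cccc(C(F)(F)F)c1`.

Both geometries and energies were computed with OrbMol v2, which is a neural network potential. The core is a pyridazinone ring in which N4 and N7 are bonded to each other. N4 carries a dichlorophenyl ring through N4-C6, and that bond is the moving part. The ring carbon bonded to N7 holds a thiadiazole ring, which in turn leads through an amine nitrogen to a phenyl ring with a trifluoromethyl group. The ketone and that long arm ride along at the far side of the core.

The step is a biaryl-type turn through the plane. Of the four atoms beside the axis, C1 bears a methyl group, N7 is bare, C2 bears a chlorine and C9 bears a hydrogen. The label H8 marks a hydrogen of the methyl group. The other chlorine sits opposite C6, on the line of the axis, and stays there however the ring turns. Going through the plane brings C1 past C9 and N7 past C2.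

The drawing leaves several matters open. How far do the rings stand from a common plane at rest, and how nearly do they share it at the top? Which contact tightens on the edge with the methyl group, and what happens on the edge with the chlorine? Does the axis bond stretch while the rings pass? What does the passage cost, and do the ends come out level?

Take the shape first. The twist of one ring against the other is about 80° at the outset, 2° at the top and about 80° at the finish. At the top the torsion angle C1-N4-C6-C2 comes to 177°. On the edge where C1 faces C9, the closest contact at the top is H8···H9 at 1.87 Å. Where N7 passes C2, N7···Cl5 closes to 2.73 Å at the top. At the top N4-C6 is 1.45 Å; it is 1.43 Å at the outset and 1.43 Å at the finish. The angle N4-C6-C9 stays at 120° throughout.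

The potential stands in for ωB97M-V with def2-TZVPD. With the shape in hand, the energies come next.

The zero is the first minimum, in gas-phase electronic energy. The path from the outset to the finish passes over a saddle point 21.7 kcal/mol above the start.

The path was traced from a single starting conformer. End minus start comes to 0.1 kcal/mol, and the two count as level.

A second flat form, C1 beside C2, was left out.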